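I start with what the forecaster had in hand. It had the drawn structures, the list of bonds that change, the method and the medium. It had no energy, no length, no bond order from any calculation. I put myself in the same seat and read the structures.

The reactant is `O=[C:3]1NC[CH2:6][O:5]1`. It is a ring of five atoms as drawn. C3 is the carbonyl carbon. It is bonded to the ring nitrogen and to O5. O5 is bonded to C6, and C6 carries H6. The product is `O=[CH:3]NC[CH:6]=[O:5]`, an open chain. I go through the changes one by one. C3-O5 breaks, and the ring opens there. C6-H6 breaks. C3-H6 forms. C6-O5 rises to a double bond, so C6 ends as an aldehyde carbon. C3 ends with a hydrogen of its own, next to the nitrogen. The reacting atoms are H6, C6, O5 and C3, four of them, closing a ring of four at the transition state.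

Now the forecaster's reasoning. The forecaster reasoned that a hydrogen moving between two carbons with only one oxygen between them would need a tight four-centred arrangement. It expected such a shift to be forbidden on one face and costly, so it expected the barrier to be very high. The forecaster thought that the nitrogen next to C3 and the opening of the ring would help only slightly. On the hydrogen, the forecaster judged that C3 should be a poor acceptor until C3-O5 has loosened, so it expected H6 to stay somewhat closer to C6. The forecaster argued that C3-O5 would have to be stretched strongly to free electrons on O5 for the new double bond. It pictured hydrogen motion and heavy-atom motion as both roughly midway, so it guessed a central transition state.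

Now the calculation, item by item. I take geometry before energy. The hydrogen's old bond is my opening question. It starts with C6-H6 at 1.10 Å at the reactant end of the path. The optimised saddle point has C6-H6 at 1.31 Å at the transition state. On that stretch, the forecast of 1.40 Å for C6-H6 came out 0.09 Å too long, which counts as a hit.

Next the ring bond to oxygen. The reactant minimum shows C3-O5 at 1.37 Å at the reactant end of the path. At the top I find C3-O5 at 2.12 Å at the transition state. The forecast of 1.95 Å for C3-O5 came out 0.17 Å too short.

The new bond to hydrogen is still open. The saddle point carries C3-H6 at 1.63 Å, and the path closes with C3-H6 at 1.12 Å at the product end of the path. The saddle point is identified by a single imaginary frequency of 1304i cm-1.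

Then the height. One convention to fix: unless something else is named, an energy here is an electronic energy at ωB97M-V/def2-TZVP on geometries from B3LYP-D3(BJ)/def2-SVP in the gas phase, and a barrier is counted from the minimum at the reactant end of the path. The climb comes out as a barrier of 91.4 kcal/mol in electronic energy above the minimum at the reactant end of the path at ωB97M-V/def2-TZVP//B3LYP-D3(BJ)/def2-SVP in the gas phase. For this height, the blind forecast of 68.0 kcal/mol for the barrier in electronic energy above the minimum at the reactant end of the path at ωB97M-V/def2-TZVP//B3LYP-D3(BJ)/def2-SVP in the gas phase came out 23.4 kcal/mol too low.

What remains is how far the bonds have come. A word on the measure: the bond orders are of Wiberg's kind, in the IAO basis and the charges are IAO charges, at B3LYP-D3(BJ)/def2-SVP. C3-O5 has made 73% of its change in bond order at the transition state. C6-H6 has made 40% of its change in bond order, and C3-H6 has made 27% of its change in bond order. Against the forecaster's picture of both motions as roughly midway, the breaking of C3-O5 is further along and the hydrogen motion is less far along. On average the three forming and breaking bonds stand at 47% of their change in bond order. As to where the saddle point lies on the path, the blind forecast that the transition state would be central holds: the saddle point is central.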